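Bonds to account for in `O=[C:3]1[CH2:4][CH2:8][N:5]1c1ccc(F)cc1>>O=[C:3]=[N:5]c1ccc(F)cc1.[CH2:4]=[CH2:8]`: C4-C3 and C8-N5 break. The step drawn here, read from left to right, is a [2+2] cycloreversion of a beta-lactam to an alkene and an isocyanate. The reactant `O=[C:3]1[CH2:4][CH2:8][N:5]1c1ccc(F)cc1` has a four-membered lactam ring made of C3, C4, C8 and N5. C3 is the carbonyl carbon: it carries the exocyclic oxygen and is bonded to N5 on one side and to the methylene C4 on the other. C4 is joined to a second methylene, C8, and C8 closes the ring back onto N5. Each methylene carries two hydrogens and no substituent. N5 is the amide nitrogen and has no hydrogen; its third bond goes to a phenyl ring with fluorine para to that nitrogen. The two breaking bonds share no atom, and cutting both gives two separate molecules. C4-C8 rises to a double bond in the alkene `C=C`. N5-C3 rises to a double bond in the isocyanate `O=[C:3]=[N:5]c1ccc(F)cc1`, where C3 now bears two double bonds, one to oxygen and one to N5, and N5 bears the aryl group and C3. Both barriers are electronic energies in the gas phase, counted from the reactant at its lowest located minimum, on geometries from B3LYP-D3(BJ)/def2-SVP. 58.4 kcal/mol at B3LYP-D3(BJ)/def2-SVP, 53.5 kcal/mol at B3LYP-D3(BJ)/def2-TZVP: this step's barrier moves by -4.9 kcal/mol between the two. Its class, 43 steps computed alike, has a median of -4.8 kcal/mol for that change, with eight of ten from -5.3 kcal/mol to -4.2 kcal/mol: this step lies inside that span. For a next step computed alike expect the barrier at B3LYP-D3(BJ)/def2-TZVP within 0.6 kcal/mol of its barrier at B3LYP-D3(BJ)/def2-SVP plus the class's median: in the class itself that held for eight of ten or more of the steps. 4.9 kcal/mol is this step's miss with nothing added, 0.1 kcal/mol its miss with the median added (58.4 kcal/mol gives 53.6 kcal/mol, against 53.5 kcal/mol at B3LYP-D3(BJ)/def2-TZVP); the second is within the allowance. This step is itself among the 43 steps counted.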